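`C/[N:4]=[N+:6](\C)[N-:5]C(=O)C(F)(F)F.C1COC([C:7]#[CH:1])O1`

The ring in which the bonds change holds five atoms, N4, N6, N5, C1 and C7, and it takes shape at the saddle point of the reaction `C/[N:4]=[N+:6](\C)[N-:5]C(=O)C(F)(F)F.C1COC([C:7]#[CH:1])O1>>C[N:4]1[N:6](C)[N:5](C(=O)C(F)(F)F)[CH:1]=[C:7]1C1OCCO1`. The left-hand molecule, `C/[N:4]=[N+:6](\C)[N-:5]C(=O)C(F)(F)F`, brings a chain of three nitrogens: N4 carries a methyl group and a double bond to N6, N6 carries a second methyl group and the formal positive charge, and N5 carries the formal negative charge and the trifluoroacetyl group. The right-hand molecule, `C1COC([C:7]#[CH:1])O1`, brings a triple bond between C7 and C1. C1 is the terminal carbon and keeps its hydrogen, while C7 bears the acetal carbon of a dioxolane ring.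

The product as drawn, `C[N:4]1[N:6](C)[N:5](C(=O)C(F)(F)F)[CH:1]=[C:7]1C1OCCO1`, gives the connections. N4 is bonded to C7 and N5 to C1, so the methyl-bearing end of the chain meets the substituted alkyne carbon and the acylated end meets the terminal one. N6 stays in the middle of the chain, bonded to N4 and N5. Two bonds form, N4-C7 and N5-C1, and both belong to this one step. N4-N6 drops to a single bond, and C7-C1 drops to a double bond, which lies inside the new ring. N6-N5 is drawn as a single bond on both sides.

Counting neighbours leads to the same bonds. N4, N5, C1 and C7 each hold two neighbours in the reactants as drawn and three in the product, whereas N6 holds three on both sides: its methyl group, N4 and N5. The formal charges on N6 and N5 are gone in the drawn product, where each ring nitrogen carries three single bonds. Each substituent stays on the atom that carries it in the reactants, and the dioxolane ring stays intact.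

Energies are electronic, at B3LYP-D3(BJ)/def2-SVP; the barrier is counted from the complex of the two partners; each number in a solvent rests on single points at the gas-phase geometries and is set against the gas phase; 0.5 kcal/mol or less counts as about the same. The calculation finds a barrier of 15.4 kcal/mol in the gas phase. In the conductor-like model acetonitrile raises the barrier by 0.8 kcal/mol and toluene raises it by 0.4 kcal/mol: the second counts as about the same as in the gas phase. In SMD acetonitrile raises the barrier by 0.4 kcal/mol and toluene lowers it by 0.4 kcal/mol: both count as about the same as in the gas phase. The two continuum models part most for toluene: SMD gives a barrier 0.8 kcal/mol lower than the conductor-like model. The charges are IAO charges. The labelled atoms are N4, N6 and N5 of the nitrogen chain and C7 and C1 of the triple bond; at them N4-C7 and N5-C1 form, N4-N6 drops to a single bond, and C7-C1 drops to a double bond. At the transition state the labelled atoms bear 0.28 e less charge, signs aside, than at the reactant end of the path. In every 100 steps computed alike whose labelled atoms bear over 0.10 e less charge, signs aside, at the transition state, acetonitrile in the conductor-like model lowers the barrier in 31, raises it in 34 and leaves it about the same in 35: this step belongs to the 34 with the higher barrier; in SMD acetonitrile leaves this step's barrier about the same.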